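Student: How does `c1ccc([C@H:4]2O[CH2:5][CH:2]=[CH:9]2)nc1>>c1ccc(-[c:4]2o[cH:5][cH:2][cH:9]2)nc1.[H][H]` run, bond by bond, and how much energy does it take?

Tutor: Let us start with what the drawing tells you, before any energy comes in. C4 carries H4, the ring oxygen, C9 and a pyridine ring, which is joined through the carbon next to its nitrogen. On the other side of that oxygen lies C5, which carries H5, a second hydrogen and C2. C2 and C9 are the two carbons of the double bond, and each of them carries one hydrogen of its own. The ring has five members, four carbons and one oxygen. H4 and H5 therefore stand on the two saturated carbons, one on each side of the oxygen, and the double bond lies between those two carbons on the far side of the ring.

Now compare the two sides of the arrow. H4-H5 forms, while H4-C4 and C5-H5 break. C4-C9 and C2-C5 each rise to a double bond, and C9-C2 drops to a single bond. The pyridine ring and the second hydrogen on C5 look the same on both sides. The step drawn here, read from left to right, is a loss of dihydrogen from a five-membered ring (a 1,4-elimination across the ring).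

Here is what one would expect from these structures, before any calculation. From the structures the forecaster reasoned that both hydrogens would leave in one motion, through a single transition state. The forecaster thought that the pyridyl group on C4 and the oxygen beside it would let H4 depart more readily, and that C5 would be less favoured. It reasoned that C5-H5 would still have to stretch considerably before the two hydrogens came close enough to bond. The forecaster expected C5-H5 to be well on its way while H4-H5 was still partly formed, and it thought that H4-H5 would be the last change to mature. The forecaster judged that the transition state should lie roughly midway, since much bond breaking would have to come before the new ring brought its gain. The forecaster reasoned that the barrier would come from two strong bonds to hydrogen having to be largely broken, and that the pyridyl and oxygen neighbours would lower the cost.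

With that in mind, we can walk along the path. Unless something else is named, an energy here is an electronic energy at B3LYP-D3(BJ)/def2-SVP in the gas phase, and a barrier is counted from the minimum at the reactant end of the path. The charges are IAO charges and the bond orders are of Wiberg's kind, in the IAO basis. Keep your eye on the same three bonds at every stop.

For the two hydrogens and the carbons that hold them, at 5% of the stretch of the path in which the bonds change the electronic energy at B3LYP-D3(BJ)/def2-SVP in the gas phase is 24.9 kcal/mol above the minimum at the reactant end of the path, with H4-H5 at 1.61 Å (bond order 0.05), H4-C4 at 1.20 Å (0.82), C5-H5 at 1.17 Å (0.86).

Where does the transition state lie on this stretch? The transition state comes at 37% of the stretch of the path in which the bonds change. The blind forecast that the transition state would be central holds: judged by how far the bond changes have come, the transition state is central.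

How much energy does the molecule need to get there? The calculation gives a barrier in electronic energy above the minimum at the reactant end of the path at B3LYP-D3(BJ)/def2-SVP in the gas phase that comes to 48.7 kcal/mol. Beside it stands a barrier in electronic energy above the minimum at the reactant end of the path at ωB97M-V/def2-TZVP//B3LYP-D3(BJ)/def2-SVP in the gas phase that comes to 52.5 kcal/mol. For the height of this climb, the blind forecast of 47.0 kcal/mol for the barrier in electronic energy above the minimum at the reactant end of the path at B3LYP-D3(BJ)/def2-SVP in the gas phase was 1.7 kcal/mol too low, which counts as a hit.

Now to your question about the bonds themselves. Do they change together or one after the other? Take the two bonds that break, and look at them at the saddle point. H4-C4 and C5-H5 are about equally far along at the transition state. Each of the three bonds can also be given its own place along the path. H4-C4 reaches half of its change at 37% of the stretch of the path in which the bonds change, and C5-H5 reaches half of its change at 39% of that stretch. For the new bond between the hydrogens, H4-H5 reaches half of its change at 42% of that stretch. Regarding the pair C5-H5 and H4-H5, the blind forecast that C5-H5 would change before H4-H5 along the path stays open: the calculation does not settle it.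

And how many stages does the path have? The forecast that the path would run in one stage holds: the path runs in one stage.

Now go past the transition state and look at the same three bonds once again. Here at 72% of the stretch of the path in which the bonds change the electronic energy at B3LYP-D3(BJ)/def2-SVP in the gas phase is 32.8 kcal/mol above the minimum at the reactant end of the path, with H4-H5 at 0.78 Å (bond order 0.84), H4-C4 at 1.87 Å (0.10), C5-H5 at 1.84 Å (0.12).

The point at 72% of that stretch is not the path's end: its energy stands 26.0 kcal/mol above the minimum at the product end of the path. The step has a reaction energy in electronic energy between the minima at the two ends of the path at B3LYP-D3(BJ)/def2-SVP in the gas phase that comes to 6.8 kcal/mol.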